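The bonds to account for in `c1cc([N:9]=[C:1]=[N:4]c2ccoc2)co1.C[C:10](=[O:5])[OH:6]>>C[C:10]([O:5]/[C:1]([NH:9]c1ccoc1)=[N:4]\c1ccoc1)=[O:6]` are these: N9-H6 forms, C1-O5 forms and O6-H6 breaks. The step drawn here, read from left to right, is an addition of a carboxylic acid to a carbodiimide over a ring of six, giving the O-acylisourea. The drawn structures demand some bookkeeping. H6 leaves O6 and comes to rest on N9, and O5 is the atom that reaches C1. N9-C1 drops to a single bond, C10-O6 rises to a double bond and O5-C10 drops to a single bond.

What has to be known about any number for this step? Its level, to begin with, and the structures behind it. The saddle point and the minima on both sides were optimised at B3LYP-D3(BJ)/def2-SVP, and every other level named here is a single point on those geometries. Two questions stay open. How high is the saddle point, and how far does that figure depend on the level at which it is taken?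

What follows is electronic energy at B3LYP-D3(BJ)/def2-SVP in the gas phase wherever nothing else is named, with each barrier counted from the separated molecules. For the saddle point, the calculation finds a barrier in electronic energy above the separated molecules at B3LYP-D3(BJ)/def2-SVP in the gas phase that comes to 2.3 kcal/mol. For the step as a whole there is a reaction energy in electronic energy between the separate, relaxed molecules of the two sides at B3LYP-D3(BJ)/def2-SVP in the gas phase that comes to -21.6 kcal/mol. What does the dispersion term contribute to the first of these? At B3LYP-D3(BJ)/def2-SVP, in electronic energy, the D3(BJ) dispersion term lowers the barrier, counted from the separated molecules, by 5.4 kcal/mol.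

A sceptic next takes that term out and keeps the basis set. This calculation returns a barrier in electronic energy above the separated molecules at B3LYP/def2-SVP//B3LYP-D3(BJ)/def2-SVP in the gas phase that comes to 7.7 kcal/mol. The two sides of the step are then separated by a reaction energy in electronic energy between the separate, relaxed molecules of the two sides at B3LYP/def2-SVP//B3LYP-D3(BJ)/def2-SVP in the gas phase that comes to -15.4 kcal/mol.

The basis set is the next thing to test, with the dispersion term still left out. Here the calculation has a barrier in electronic energy above the separated molecules at B3LYP/6-31G(d)//B3LYP-D3(BJ)/def2-SVP in the gas phase that comes to 9.3 kcal/mol. The step as a whole comes with a reaction energy in electronic energy between the separate, relaxed molecules of the two sides at B3LYP/6-31G(d)//B3LYP-D3(BJ)/def2-SVP in the gas phase that comes to -15.6 kcal/mol. How large is the shift from the geometry's own level? Set against B3LYP-D3(BJ)/def2-SVP, B3LYP/6-31G(d)//B3LYP-D3(BJ)/def2-SVP raises the barrier, counted from the separated molecules, by 7.0 kcal/mol, both in electronic energy in the gas phase.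

What does a second functional give, on the basis set of the geometry? It returns a barrier in electronic energy above the separated molecules at ωB97X-D/def2-SVP//B3LYP-D3(BJ)/def2-SVP in the gas phase that comes to 5.2 kcal/mol. For the two sides there is a reaction energy in electronic energy between the separate, relaxed molecules of the two sides at ωB97X-D/def2-SVP//B3LYP-D3(BJ)/def2-SVP in the gas phase that comes to -23.2 kcal/mol. Set against B3LYP-D3(BJ)/def2-SVP, ωB97X-D/def2-SVP//B3LYP-D3(BJ)/def2-SVP raises the barrier, counted from the separated molecules, by 2.9 kcal/mol, both in electronic energy in the gas phase.

Two further basis sets remain to be asked about with that functional. The first of them gives a barrier in electronic energy above the separated molecules at ωB97X-D/6-311+G(d,p)//B3LYP-D3(BJ)/def2-SVP in the gas phase that comes to 10.3 kcal/mol. Its figure for the step is a reaction energy in electronic energy between the separate, relaxed molecules of the two sides at ωB97X-D/6-311+G(d,p)//B3LYP-D3(BJ)/def2-SVP in the gas phase that comes to -17.0 kcal/mol. Set against B3LYP-D3(BJ)/def2-SVP, ωB97X-D/6-311+G(d,p)//B3LYP-D3(BJ)/def2-SVP raises the barrier, counted from the separated molecules, by 8.0 kcal/mol, both in electronic energy in the gas phase. The second gives a barrier in electronic energy above the separated molecules at ωB97X-D/def2-TZVP//B3LYP-D3(BJ)/def2-SVP in the gas phase that comes to 11.1 kcal/mol. Its figure for the step is a reaction energy in electronic energy between the separate, relaxed molecules of the two sides at ωB97X-D/def2-TZVP//B3LYP-D3(BJ)/def2-SVP in the gas phase that comes to -16.6 kcal/mol. Set against B3LYP-D3(BJ)/def2-SVP, ωB97X-D/def2-TZVP//B3LYP-D3(BJ)/def2-SVP raises the barrier, counted from the separated molecules, by 8.8 kcal/mol, both in electronic energy in the gas phase.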